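Let us start with what the forecaster had on the board: the two structures, the bonds that change, the level, the medium and the questions asked. It had no number from the calculation. So we draw what it saw, and we try to look at nothing else for a while.

Here is the step: `C[C:7](C)=[N+:1]=[N-:4].C/[CH:9]=[CH:8]\C=O>>C[C:7]1(C)[N:1]=[N:4][C@H:9](C)[C@@H:8]1C=O`.

The step drawn here, read from left to right, is a 1,3-dipolar cycloaddition of a diazo compound to an alkene.

Partner A is `C[C:7](C)=[N+:1]=[N-:4]`, which bears N1, N4 and C7, and partner B is `C/[CH:9]=[CH:8]\C=O`, which bears C8 and C9.

Let us read the drawing slowly. C7 carries two methyl groups and is doubly bonded to N1, and N1 is doubly bonded to the terminal N4. As drawn, N1 bears the positive charge and N4 the negative one. In the other molecule a double bond joins C8 and C9, with the aldehyde group on C8 and a methyl group on C9. Two bonds form, C7-C8 and N4-C9, and the product is a five-membered ring of C7, N1, N4, C9 and C8. C7-N1 drops to a single bond, and C8-C9 drops to a single bond.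

Now we follow the forecaster's reasoning. The forecaster reasoned that the two methyl groups would make C7 the atom leading the attack. It expected N4 to be the less reactive terminus, so it expected C7-C8 to form ahead of N4-C9. The forecaster judged the pairing of C7 with C8 to be the electronically less natural one, and it expected a higher barrier than the opposite pairing would give. The forecaster assumed that the step would be strongly exergonic, and it assumed that the distortion needed at the saddle point would be modest. It expected both distances to be still long, with a geometry closer to the separated partners than to the ring. The forecaster concluded that the transition state would be early. The forecaster guessed a value for each of the two lengths, and it guessed a free-energy barrier above the complex.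

With those marks on the board, we let the calculation speak. The path runs in one stage, and its saddle point has a single imaginary frequency of 392i cm-1.

Start with the new carbon-carbon bond, where the optimised structure has C7-C8 at 2.32 Å at the transition state. The forecast of 2.25 Å for C7-C8 came out 0.07 Å too short, which counts as a hit.

The new nitrogen-carbon bond comes next, with N4-C9 at 2.09 Å. The forecast of 2.70 Å for N4-C9 came out 0.61 Å too long.

For comparison, the finished ring has C7-C8 at 1.56 Å at the product end of the path and N4-C9 at 1.49 Å.

Lengths are one ruler, and we want a second one. A convention goes on the board: bond orders are Wiberg bond orders in the IAO basis and charges are IAO charges, at B3LYP-D3(BJ)/def2-SVP. At the saddle point we find a bond order of 0.29 for C7-C8 at the transition state and a bond order of 0.40 for N4-C9. Within the two molecules we find a bond order of 1.28 for C7-N1, a bond order of 1.43 for C8-C9 and a bond order of 2.21 for N1-N4.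

How far along is each new bond? C7-C8 stands at 30% of its change in bond order, and N4-C9 stands at 40% of its change in bond order. The blind forecast that C7-C8 would form ahead of N4-C9 does not hold: N4-C9 is further along. The two forming bonds have made 35% of their change in bond order on average. The blind forecast that the transition state would be early holds: the transition state is early.

Let us write the frontier levels beside the structures. Partner A shows the HOMO of partner A at -5.4 eV at B3LYP-D3(BJ)/def2-SVP and the LUMO of partner A at -1.0 eV at B3LYP-D3(BJ)/def2-SVP. Partner B shows the HOMO of partner B at -6.9 eV at B3LYP-D3(BJ)/def2-SVP and the LUMO of partner B at -1.7 eV at B3LYP-D3(BJ)/def2-SVP. Which pairing of orbitals stands closer? The gap from the HOMO of partner A to the LUMO of partner B at B3LYP-D3(BJ)/def2-SVP, 3.6 eV, is smaller than the gap from the HOMO of partner B to the LUMO of partner A at B3LYP-D3(BJ)/def2-SVP, 5.8 eV.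

Does charge cross between the molecules? Partner A has given up 0.17 e of charge at the transition state, and partner B has taken up 0.17 e of charge at the transition state.

Energies are all that remain, and they need their convention on the board too. Unless the sentence names something else, read every energy as free energy (harmonic, 1 M) at ωB97M-V/def2-TZVP on geometries from B3LYP-D3(BJ)/def2-SVP in the gas phase and every barrier as measured from the complex of the two partners.

We begin with the price of bending each molecule into place. The electronic distortion energy of partner A at B3LYP-D3(BJ)/def2-SVP in the gas phase, 19.8 kcal/mol, is larger than that of partner B, 8.6 kcal/mol. On the same ledger, the 19.8 kcal/mol of electronic energy to distort partner A, the 8.6 kcal/mol of electronic energy to distort partner B and the electronic interaction energy of -23.4 kcal/mol between them add up to the barrier of 5.0 kcal/mol in electronic energy above the separated molecules at B3LYP-D3(BJ)/def2-SVP in the gas phase.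

One height is still open, and the calculation gives a barrier of 17.3 kcal/mol at ωB97M-V/def2-TZVP//B3LYP-D3(BJ)/def2-SVP in the gas phase, in free energy (harmonic, 1 M), above the complex of the two partners. The blind forecast of 22.0 kcal/mol for the barrier in free energy (harmonic, 1 M) above the complex of the two partners at ωB97M-V/def2-TZVP//B3LYP-D3(BJ)/def2-SVP in the gas phase came out 4.7 kcal/mol too high.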